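Question: starting from the two separate molecules, how does this reaction run along its path, where does its transition state lie, and how high is its barrier?

Answer: the reactant end holds two molecules, `O=C(C#[N+][S-])C(F)(F)F` and `C=NC(F)(F)F`. The reaction as drawn, with labels on the reacting atoms, is `O=C(C(F)(F)F)[C:6]#[N+:7][S-:3].FC(F)(F)[N:1]=[CH2:9]>>O=C(C(F)(F)F)[C:6]1=[N:7][S:3][CH2:9][N:1]1C(F)(F)F`. The step drawn here, read from left to right, is a 1,3-dipolar cycloaddition of a nitrile sulfide to an imine.

The first molecule holds a chain of three atoms: C6, N7 and S3. C6 is triple-bonded to N7. N7 bears the formal positive charge and S3 the formal negative charge. The other neighbour of C6 is a carbonyl carbon, which carries a trifluoromethyl group. In the second molecule, N1 and C9 share a double bond. N1 bears a trifluoromethyl group, and C9 is a methylene end.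

Reading across the arrow, two bonds form: C6-N1 joins the carbon of the chain to the imine nitrogen, and S3-C9 joins the sulfur to the methylene carbon. The drawn product holds a five-membered ring. Its members, going round it, are C6, N7, S3, C9 and N1. C6-N7 is drawn triple on the left and double on the right, and N1-C9 drops to a single bond. The formal charges on N7 and S3 are gone in the drawn product. The carbonyl group and both trifluoromethyl groups stay outside the ring.

The rest has to come from the path itself. To follow it, a common footing is needed. What follows is electronic energy at B3LYP-D3(BJ)/def2-SVP in the gas phase, with each barrier counted from the complex of the two partners, wherever nothing else is named. By bond order is meant the Wiberg bond order in the IAO basis.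

The atoms to watch on the climb are C6 with N1 and S3 with C9. The point at 26% of the stretch of the path in which the bonds change has an electronic energy at B3LYP-D3(BJ)/def2-SVP in the gas phase of 5.0 kcal/mol above the complex of the two partners, with 2.15 Å for C6-N1 (bond order 0.23), 2.87 Å for S3-C9 (0.18). Where does the transition state lie? 30% of the stretch of the path in which the bonds change lies before the transition state. How high does it stand? The calculation gives a barrier of 5.1 kcal/mol above the complex of the two partners, in electronic energy at B3LYP-D3(BJ)/def2-SVP in the gas phase. Beside it stands a barrier of 7.4 kcal/mol above the complex of the two partners, in electronic energy at ωB97M-V/def2-TZVP//B3LYP-D3(BJ)/def2-SVP in the gas phase. Is this transition state early or late? At the transition state the two forming bonds stand, on average, at 23% of their change in bond order; under 40% counts as early and over 60% as late, so it is early; the per cent of the stretch measures something else, the place on the way. The path runs in one stage.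

Beyond the transition state, the same two pairs of atoms, C6 with N1 and S3 with C9, come up again. The point at 97% of the stretch of the path in which the bonds change has an electronic energy at B3LYP-D3(BJ)/def2-SVP in the gas phase of 31.2 kcal/mol below the complex of the two partners, with 1.45 Å for C6-N1 (bond order 1.00), 1.95 Å for S3-C9 (0.91). From the point at 97% of that stretch the energy has 3.8 kcal/mol yet to fall to the minimum at the product end of the path. The whole path carries a -35.0 kcal/mol reaction energy between the minima at the two ends of the path, in electronic energy at B3LYP-D3(BJ)/def2-SVP in the gas phase. With the geometries unchanged, a better level, ωB97M-V/def2-TZVP, gives this step a reaction energy of -43.9 kcal/mol.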